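To the forecaster, the open-chain reactant was thought to be a comfortable molecule, in which the carbonyl group and the carbon-nitrogen double bond would support each other. The forecaster pictured the product, by contrast, as a three-membered ring that should lie well above the reactant in energy. The forecaster concluded that the transition state would resemble the product. On the barrier, the forecaster reasoned that an alkyl shift of this kind would have no strong electronic driving force. It reasoned that the carbon giving up the isopropyl group would be a poor donor, and that the receiving carbon would be only mildly electrophilic. The forecaster judged that the nitrogen would have to attack the carbonyl carbon in the same event, and it expected a very high barrier from all of this. For the geometry, the forecaster pictured the migrating carbon as bridging its two partners, and it expected this carbon to stand slightly further from the carbon it leaves than from the carbon that receives it.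

The structures themselves say the following. The reactant is `C/[C:6](=[N:2]/N)[C:1](=O)[CH:9](C)C` and the product is `C[C:6]1([CH:9](C)C)[N:2](N)[C:1]1=O`. In the reactant the isopropyl carbon C9 is bonded to the carbonyl carbon C1, and C1 is bonded to C6, which carries a methyl group and a double bond to N2. In the product C9 sits on C6, and C1, C6 and N2 make up a three-membered ring whose nitrogen bears the amino group. Between the two pictures C9-C6 forms, C1-N2 forms and C9-C1 breaks. The reacting atoms C9, C1, N2 and C6 form a ring of four atoms at the saddle point.

For the geometry of that ring the calculation gives C9-C6 at 2.05 Å and C1-N2 at 2.12 Å and C9-C1 at 2.26 Å at the transition state. A word on definitions is needed here: bond orders are Wiberg bond orders in the IAO basis and charges are IAO charges, at B3LYP-D3(BJ)/def2-SVP on the data set's geometries. On how far each bond has come: C9-C1 has made 80% of its change in bond order at the transition state, and C9-C6 has made 46% of its change in bond order. For the ring-closing bond, C1-N2 has made 19% of its change in bond order. For the fourth side of the ring the calculation gives a bond order of 1.21 for C6-N2. Over the whole set, on average the three forming and breaking bonds stand at 48% of their change in bond order.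

The question of height comes next, and its convention is this: unless something else is named, an energy here is an electronic energy at B3LYP-D3/TZVP in the gas phase, and a barrier is counted from the reactant as the data set optimised it on its own. Bond orders and charges are ours, at B3LYP-D3(BJ)/def2-SVP on the geometries of the RGD1 data set; the energies are that set's own, at B3LYP-D3/TZVP; the set assigned the saddle point to this reaction with a trained classifier, and it reports no path followed from it at a DFT level. For the forward step the calculation gives a 90.6 kcal/mol barrier in electronic energy at B3LYP-D3/TZVP in the gas phase (above the reactant as the data set optimised it on its own). Between the two sides it gives a reaction energy in electronic energy at B3LYP-D3/TZVP in the gas phase (between the molecules of the two sides, each as the data set optimised it on its own) that comes to 31.8 kcal/mol. The way back has a reverse barrier of 58.8 kcal/mol in electronic energy at B3LYP-D3/TZVP in the gas phase (above the product as the data set optimised it on its own).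

The verdicts can now be set beside these values, item by item. On the barrier: the blind forecast of 58.0 kcal/mol for the barrier in electronic energy at B3LYP-D3/TZVP in the gas phase (above the reactant as the data set optimised it on its own) came out 32.6 kcal/mol too low. On the position of the saddle point: the blind forecast that the transition state would be late does not hold: the saddle point is central. On the forming carbon-carbon bond: the blind forecast of 2.05 Å for C9-C6 at the transition state came out exactly right, which counts as a hit. On the breaking carbon-carbon bond: the forecast of 2.15 Å for C9-C1 came out 0.11 Å too short, which counts as a hit.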